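Question: how high is the barrier of the step below, and which choices stand behind the number quoted for it?

The step as drawn is `CCO[C:6]#[CH:5].C[S:2][OH:7]>>CCO/[CH:6]=[CH:5]/[S@:2](C)=[O:7]`. Begin with the left-hand side. One reactant has a triple bond between C5 and C6; C6 carries the ethoxy group through its oxygen, and C5 carries a hydrogen. The other reactant is a small molecule built around S2, which holds a methyl group and O7, and O7 in turn holds H7. On the right-hand side the two have become one molecule: C6 holds the ethoxy group and the former H7, C5 holds S2, a double bond joins C5 and C6, and S2 keeps its methyl group and has a double bond to O7. Two bonds must form, C6-H7 and C5-S2, and one must break, O7-H7. As drawn, from left to right, this step is a syn addition of a sulfenic acid to an alkyne over five centres, giving the vinyl sulfoxide.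

Three questions are open. How high does the saddle point of this step stand? From which starting point is that height counted, and what happens to the number when the starting point changes? What do other levels of theory and other media make of the same saddle point?

For the answer, the level is ωB97M-V/def2-TZVP//B3LYP-D3(BJ)/def2-SVP in the gas phase, the energies are given in electronic energy and a barrier is counted from the separated molecules, unless something else is named. The calculation gives a barrier of 15.6 kcal/mol above the separated molecules, in electronic energy at ωB97M-V/def2-TZVP//B3LYP-D3(BJ)/def2-SVP in the gas phase. The two molecules can also meet ahead of the saddle point and form a complex, the minimum at the reactant end of the path. That minimum is a second starting point. The same saddle point carries a barrier of 22.0 kcal/mol above the complex of the two partners, in electronic energy at ωB97M-V/def2-TZVP//B3LYP-D3(BJ)/def2-SVP in the gas phase. How far apart do the two zeros lie at the level of the geometries? Counted from the complex of the two partners the barrier in electronic energy at B3LYP-D3(BJ)/def2-SVP in the gas phase is 10.2 kcal/mol higher than counted from the separated molecules. Keep basis-set superposition in mind: with a double-zeta basis, partners that sit close use each other's basis functions, so the complex and the saddle point both come out a few kcal/mol too low relative to the separated molecules.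

Now the level of theory, with the zero back at the separated molecules and the structures left as they are. Only the energy evaluation changes from one entry to the next. Level after level on the same structures (the saddle point and the minima on both sides, from B3LYP-D3(BJ)/def2-SVP), the barrier in electronic energy above the separated molecules in the gas phase reads 9.6 kcal/mol at B3LYP-D3(BJ)/def2-SVP, 18.4 kcal/mol at M06-2X/6-311+G(d,p), 16.5 kcal/mol at M06-2X/def2-TZVP and 15.6 kcal/mol at ωB97M-V/def2-TZVP. Read against the level that produced the geometries, from B3LYP-D3(BJ)/def2-SVP to M06-2X/6-311+G(d,p)//B3LYP-D3(BJ)/def2-SVP the barrier, counted from the separated molecules, rises by 8.8 kcal/mol; both barriers are in electronic energy in the gas phase. In the same comparison, from B3LYP-D3(BJ)/def2-SVP to M06-2X/def2-TZVP//B3LYP-D3(BJ)/def2-SVP the barrier, counted from the separated molecules, rises by 6.9 kcal/mol; both barriers are in electronic energy in the gas phase.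

Last comes the medium. The calculation also places the step in continuum models of two solvents, with two models for each solvent. At B3LYP-D3(BJ)/def2-SVP, in electronic energy, a conductor-like polarizable continuum model of acetonitrile in place of the gas phase raises the barrier, counted from the separated molecules, by 3.1 kcal/mol, and at B3LYP-D3(BJ)/def2-SVP, in electronic energy, the SMD (solvation model based on density) continuum model of acetonitrile in place of the gas phase raises the barrier, counted from the separated molecules, by 2.5 kcal/mol. For the second solvent, at B3LYP-D3(BJ)/def2-SVP, in electronic energy, a conductor-like polarizable continuum model of toluene in place of the gas phase raises the barrier, counted from the separated molecules, by 1.8 kcal/mol, and at B3LYP-D3(BJ)/def2-SVP, in electronic energy, the SMD (solvation model based on density) continuum model of toluene in place of the gas phase raises the barrier, counted from the separated molecules, by 1.1 kcal/mol.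

Where does the step lead? The path has a -24.1 kcal/mol reaction energy between the minima at the two ends of the path, in electronic energy at B3LYP-D3(BJ)/def2-SVP in the gas phase. The step ends with a -33.5 kcal/mol reaction energy between the minima at the two ends of the path, in electronic energy at ωB97M-V/def2-TZVP//B3LYP-D3(BJ)/def2-SVP in the gas phase.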